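A: Look at the left side, `CC(C)(C)[C:1](=[O:4])[N-:6][N+:7]#[C:2]c1cccc(C#N)c1`. A tert-butyl group sits on the carbonyl carbon C1, and a cyanophenyl ring sits on C2. Two nitrogens, N6 and N7, link those carbons. N6 carries the formal negative charge, and N7 carries the formal positive charge and a triple bond to C2.

B: What does the whole step look like, with the atoms labelled?

A: Here it is: `CC(C)(C)[C:1](=[O:4])[N-:6][N+:7]#[C:2]c1cccc(C#N)c1>>CC(C)(C)[c:1]1[o:4][c:2](-c2cccc(C#N)c2)[n:7][n:6]1`

B: So the carbonyl oxygen O4 ends up on C2?

A: Yes. The product holds a five-membered ring with two nitrogens and one oxygen in it.

A: The step drawn here, read from left to right, is a ring closure of an N-acyl nitrile imine to a 1,3,4-oxadiazole.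

B: Which bonds change in the drawing?

A: The new bond C2-O4 closes the ring, and nothing is drawn as breaking. C1-O4 drops to a single bond, C2-N7 drops to a double bond, and N6-C1 rises to a double bond. By bond order is meant the Wiberg bond order in the IAO basis, by charge the IAO charge, at B3LYP-D3(BJ)/def2-SVP.

B: Then I have three questions. How long is the new bond at the saddle point, how far has each bond moved there, and what happens to the charges on O4 and C2?

A: The transition state, with a single imaginary frequency of 188i cm-1, has C2-O4 at 2.30 Å at the transition state. For comparison, the closed ring has C2-O4 at 1.36 Å at the product end of the path.

B: And the bond orders at the saddle point?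

A: The calculation has C2-O4 with a bond order of 0.21 at the transition state, and C2-O4 has covered 16% of the way to its product bond order. The neighbouring bonds in the structure show N6-C1 with a bond order of 1.20, C2-N7 with a bond order of 2.19 and C1-O4 with a bond order of 1.64.

B: Now the two ends of the new bond. What charges do they carry?

A: The open chain has -0.47 e on O4 at the reactant end of the path beside 0.09 e on C2. Next comes -0.45 e on O4 at the transition state beside 0.17 e on C2.

B: Where does that place the saddle point between the two ends, and does the path break into parts?

A: The saddle point is early, and along the path the bonds change in one stage.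

B: Then the energies. How high is the climb?

A: Unless the sentence names something else, read every energy as electronic energy at ωB97M-V/def2-TZVP on geometries from B3LYP-D3(BJ)/def2-SVP in the gas phase and every barrier as measured from the minimum at the reactant end of the path. The calculation gives a barrier of 4.6 kcal/mol in electronic energy above the minimum at the reactant end of the path at ωB97M-V/def2-TZVP//B3LYP-D3(BJ)/def2-SVP in the gas phase.

B: And where does the step end?

A: The oxadiazole sits at the end of the path, with a -43.7 kcal/mol reaction energy in electronic energy between the minima at the two ends of the path at ωB97M-V/def2-TZVP//B3LYP-D3(BJ)/def2-SVP in the gas phase.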